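`[Rh+2:4]<-1<-2<-3<-4([O:6]C(C(C)(C)C)=[O:5])(<-[n:1]5c(ccnc5N5CCN(CC5)S(c5ccccc5)(=O)=O)-c5[cH:3]ccs5)<-[c]5(C)[c]1(C)[c-]4([c]3(C)[c]52C)C`

How high is the barrier when Rh4 takes the thiophene carbon C3 from its hydrogen H3? The step reads as follows: `[Rh+2:4]<-1<-2<-3<-4([O:6]C(C(C)(C)C)=[O:5])(<-[n:1]5c(ccnc5N5CCN(CC5)S(c5ccccc5)(=O)=O)-c5[cH:3]ccs5)<-[c]5(C)[c]1(C)[c-]4([c]3(C)[c]52C)C>>[Rh+2:4]1<-2<-3<-4<-5(<-[c-]6([c]5([c]4(C)[c]2(C)[c]36C)C)C)(<-[O:6]=C(C(C)(C)C)[OH:5])<-[n:1]2c(ccnc2N2CCN(S(c3ccccc3)(=O)=O)CC2)-c2scc[c:3]12` The step is a metalation of an aromatic carbon by rhodium, with the proton passed to a bound carboxylate. As drawn, Rh4-C3 and H3-O5 form, and C3-H3 breaks. Behind both geometries and energies stands OrbMol v2 (a neural network potential). At the start Rh4 carries pentamethylcyclopentadienyl and pivalate. N1 of the pyrimidine ring completes the set on the metal, O6 carries the pivalate to Rh4, and O5 stands free; the carbon beside N1 bears the thiophene ring, and the carbon between the ring nitrogens bears a piperazine with a phenylsulfonyl group. At the start C3 touches Rh4, though the drawing shows no bond.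

Given the drawing, the type of step and a note on the start, and no number, the forecaster read the start as a pre-organised side-on complex of an electron-poor cationic metal, with O5 already facing H3, and judged that much of the cost of bringing the thiophene carbon to the metal, including freeing an arm of the carboxylate, had been paid. The remaining barrier was taken as modest, mainly the price of stretching C3-H3 while the ring turned towards coplanarity with the chelate. Pivalate counted as a fairly strong internal base, its alkyl group enriching O5, and the thiophene carbon-hydrogen bond as relatively acidic and further polarised by the electrophilic metal, which pointed to an easy, concerted transfer. The methylated ring and the piperazine-bearing pyrimidine crowded the metal, which the forecaster thought added a little strain. For the transition state it pictured an ordered arrangement with the metal-carbon bond well advanced and the proton roughly midway, slightly nearer carbon. In the product, a strong metal-aryl bond and a new chelate ring seemed to pay for trading a strong anionic oxygen-metal bond for a weaker hold through the carbonyl O6 of the neutral acid, which left the step close to thermoneutral and slightly downhill in the gas phase.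

OrbMol v2 aims to copy ωB97M-V/def2-TZVPD; a small network taught at this level on like steps corrected its electronic energies. The whole is a cation with one charge, taken without a counterion. Counting starts at the starting minimum, with gas-phase electronic energy. The step passes over a 9.5 kcal/mol barrier. A single starting conformer stands behind the barrier. The guess for the barrier, 11.0 kcal/mol, came out 1.5 kcal/mol too high. Opening the carboxylate chelate comes before this step and is not in the barrier. The end lies 8.3 kcal/mol below the start. The second minimum faces a return barrier of 17.8 kcal/mol. The guess for the end minus the start, -2.0 kcal/mol, was 6.3 kcal/mol too high. In the first minimum Rh4-C3 is 2.54 Å, at the transition state 2.21 Å, in the second minimum 2.02 Å. The forecast of 2.21 Å for Rh4-C3 at the saddle met the computed value. C3-H3 is 1.08 Å in the first minimum and 1.31 Å at the transition state, and for C3-H3 in the transition structure the forecast came to 1.36 Å, 0.05 Å too long. At the transition state H3-O5 is 1.30 Å, in the second minimum 0.98 Å. At the saddle point the angle C3-H3-O5 comes to 170°. Rh4-O6 passes from 2.08 Å through 2.12 Å at the transition state to 2.18 Å. Zero-point energy is left out of the electronic energies, and a hydrogen moves in this step. Just this one step of the cycle was calculated.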